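`Brc1ccc([N:10]=[C:9]=[N:7]c2ccc(Br)cc2)cc1.[O:1]=[CH:5][OH:2]`

You have to make N10-H2 and C9-O1 and to break O2-H2 in this reaction: `Brc1ccc([N:10]=[C:9]=[N:7]c2ccc(Br)cc2)cc1.[O:1]=[CH:5][OH:2]>>Brc1ccc([NH:10]/[C:9](=[N:7]/c2ccc(Br)cc2)[O:1][CH:5]=[O:2])cc1`. The step drawn here, read from left to right, is an addition of a carboxylic acid to a carbodiimide over a ring of six, giving the O-acylisourea.

What are the two molecules? The carbodiimide is `Brc1ccc([N:10]=[C:9]=[N:7]c2ccc(Br)cc2)cc1`, and its central carbon C9 has a double bond to N7 and a double bond to N10. Each of those nitrogens carries a phenyl ring with a bromine para to the nitrogen. Its partner is formic acid, `[O:1]=[CH:5][OH:2]`: C5 carries one hydrogen, a double bond to O1 and a single bond to O2, and O2 carries H2.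

Which oxygen of the acid ends up on C9? It is O1, the doubly bonded one. And which nitrogen takes the hydrogen? Both carry the same ring, and the labels mark N10 as the atom to which H2 passes from O2. What becomes of the bonds at C5? C5-O2 rises to a double bond, and O1-C5 drops to a single bond. At the carbodiimide carbon, N10-C9 drops to a single bond.

Now read the product, `[O:2]=[CH:5][O:1]/[C:9](=[N:7]\c1ccc(Br)cc1)[NH:10]c1ccc(Br)cc1`. C9 carries O1, N10 and a double bond to N7. N10 carries the former H2 and its bromophenyl ring, while N7 carries its ring and no hydrogen. O1 links C9 to C5, and C5 keeps its own hydrogen as the carbon of a formyl group.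

No structure was relaxed in a solvent model: each such model acts on the gas-phase geometries as they are; as its zero a barrier has the separated molecules; the level is B3LYP-D3(BJ)/def2-SVP throughout, and the kind of energy is electronic. In a conductor-like polarizable continuum model of acetonitrile this step's barrier is 6.3 kcal/mol; in the SMD (solvation model based on density) continuum model of acetonitrile it is 6.8 kcal/mol; the shift with the change of model is +0.5 kcal/mol. Taking the 69 counted steps of the class together, the median shift of the barrier is +0.8 kcal/mol; eight of ten lie between +0.5 kcal/mol and +1.2 kcal/mol; this step belongs to those counted and lies at the lower edge of that span. If a further step of this class is in question, add 0.8 kcal/mol to the value in the conductor-like model of acetonitrile, and the result estimates that step's barrier in the SMD model of acetonitrile; the margin that goes with the estimate is 0.4 kcal/mol (so far does the span reach from its median); that margin is on the change of model alone. Carried out on this step, the rule gives 6.3 kcal/mol plus 0.8 kcal/mol, that is 7.1 kcal/mol; the barrier computed in the SMD model of acetonitrile is 6.8 kcal/mol, a distance of 0.3 kcal/mol, inside the margin; without the 0.8 kcal/mol of the rule the gap is 0.5 kcal/mol. For steps of this kind the more reliable ωB97M-V/def2-TZVP puts the gas-phase barrier about 6 kcal/mol higher than B3LYP-D3(BJ)/def2-SVP does.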